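A: Begin with the bonds. In `C[N:2](C)[NH:3][O:7][CH3:6]` a new bond N2-H6 forms, while C6-H6 breaks and N2-N3 breaks. That is two bonds lost and one made.

B: And what leaves?

A: The dimethylamino nitrogen N2 takes H6 from the methoxy carbon C6 and departs as `CNC`. What remains is `[H]/[N:3]=[O+:7]\[CH2-:6]`, drawn with a positive formal charge on O7 and a negative one on C6.

B: Trace the reacting atoms for me.

A: N2, N3, O7, C6 and H6. N2 is bonded to N3, N3 to O7, O7 to C6, and C6 carries H6. Once H6 reaches N2 the loop is closed, so the reacting atoms form a ring of five at the transition state.

B: Then my questions. How high is the barrier? Where on the path does the transition state lie? And does the hydrogen leave C6 as it arrives at N2, or is there a gap between the two events?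

A: Two conventions before any number. One is that by bond order is meant the Wiberg bond order in the IAO basis. The other is that unless something else is named, an energy here is an electronic energy at B3LYP-D3(BJ)/def2-SVP in the gas phase, and a barrier is counted from the minimum at the reactant end of the path.

B: Fine. Walk the path from the reactant end. Where does H6 stand between its two partners at a point near the start, and how long is the bond between the two nitrogens there?

A: The calculation places such a point as follows: 24% into the stretch of the path in which the bonds change, the electronic energy at B3LYP-D3(BJ)/def2-SVP in the gas phase stands at 30.4 kcal/mol above the minimum at the reactant end of the path; N2-H6 is 1.75 Å long (bond order 0.09), C6-H6 is 1.11 Å long (0.86), N2-N3 is 1.85 Å long (0.80).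

B: Now the hydrogen question. How do the two bonds to H6 relate along the way?

A: According to the calculation, along the path N2-H6 and C6-H6 change together.

B: And the top?

A: In the calculation the transition state lies at 52% of the stretch of the path in which the bonds change. The climb to it comes out as a barrier of 61.6 kcal/mol in electronic energy above the minimum at the reactant end of the path at B3LYP-D3(BJ)/def2-SVP in the gas phase.

B: Is there a second opinion on that height, on the same geometries?

A: Yes. The single-point calculation gives a barrier of 70.5 kcal/mol in electronic energy above the minimum at the reactant end of the path at ωB97M-V/def2-TZVP//B3LYP-D3(BJ)/def2-SVP in the gas phase.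

B: Then go past the summit. I want to see which atom holds H6 there, what is left between N2 and N3, and where the energy stands on the product side.

A: For a point beyond the transition state the calculation gives this: 74% into the stretch of the path in which the bonds change, the electronic energy at B3LYP-D3(BJ)/def2-SVP in the gas phase stands at 57.8 kcal/mol above the minimum at the reactant end of the path; N2-H6 is 1.03 Å long (bond order 0.81), C6-H6 is 1.97 Å long (0.09), N2-N3 is 2.12 Å long (0.24).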